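`C/[C:7](=[N:3]\N)[NH:4][CH3:2]`

Student: What does it do to this methyl shift if the hydrogen on N4 is replaced by a hydroxy group?

The single change is the group on N4. In the hydrogen member the reactant is `C/[C:7](=[N:3]\N)[NH:4][CH3:2]`, and in the hydroxy member it is `C/[C:7](=[N:3]\N)[N:4](O)[CH3:2]`. Everything else is drawn alike in both: the methyl carbon C2 is bonded to N4, N4 is bonded to C7, and C7 carries a double bond to N3. In the products, `[H]/[N:4]=[C:7](\C)[N:3](N)[CH3:2]` and `C/[C:7]([N:3](N)[CH3:2])=[N:4]\O`, the methyl group sits on N3. Between the two pictures C2-N4 breaks and C2-N3 forms, while N4-C7 rises to a double bond and C7-N3 drops to a single bond. At the saddle point the reacting atoms C2, N3, C7 and N4 make a ring of four atoms.

Note where the varied group sits: directly on N4, an atom that gives up its bond to C2. That leaves several things open. How high is the barrier in each member? How far has each of the two bonds to C2 come at the saddle point? What charge sits on the reacting atoms there? Where does each step come out in energy?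

For the energies, the level is B3LYP-D3/TZVP in the gas phase and the energies are given in electronic energy, unless something else is named; a barrier is counted from the reactant as the data set optimised it on its own. The energies are the RGD1 data set's own, at B3LYP-D3/TZVP; the set assigned each saddle point to its reaction with a trained classifier and reports no path followed from any of them at a DFT level; bond orders and charges are ours, at B3LYP-D3(BJ)/def2-SVP on the data set's geometries. On the barrier, the calculation finds that going from the hydrogen member to the hydroxy member lowers the barrier in electronic energy at B3LYP-D3/TZVP in the gas phase (above the reactant as the data set optimised it on its own) by 5.9 kcal/mol, from 68.6 kcal/mol to 62.7 kcal/mol.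

Now the two transition states, side by side. A word on the measures: bond orders are Wiberg bond orders in the IAO basis and charges are IAO charges, at B3LYP-D3(BJ)/def2-SVP on the data set's geometries. The hydroxy group stands on N4. The bond to ask about at once is C2-N4, set against its partner C2-N3. In the computed bond orders, at the transition state of the hydrogen member, C2-N4 is further along than C2-N3, and at the transition state of the hydroxy member, C2-N3 is less advanced than C2-N4. As to position, the transition state is central in both members. On the overall measures of bond change, the two members are about the same in the mean share of their change in bond order that the two forming and breaking bonds have made and the synchronicity, all at the transition state.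

The charges come next, beginning with the atom that bears the varied group: the charge on N4 at the transition state of the hydroxy member, -0.17 e, is more positive than that at the transition state of the hydrogen member, -0.48 e. For the nitrogen that receives the methyl group, the charge on N3 at the transition state of the hydrogen member, -0.25 e, is more negative than that at the transition state of the hydroxy member, -0.22 e. For the methyl carbon between them, the charge on C2 at the transition state of the hydrogen member, -0.28 e, is more positive than that at the transition state of the hydroxy member, -0.31 e.

What remains is the energy of the product side: the reaction energy in electronic energy at B3LYP-D3/TZVP in the gas phase (between the molecules of the two sides, each as the data set optimised it on its own) for the hydroxy member, -2.7 kcal/mol, is lower than that for the hydrogen member, 0.7 kcal/mol.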